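Student: In the step `[H]/N=[CH:1]\[CH3:7].[H]/[N:6]=[CH:2]/C(C)C>>N=[C:1]=[CH2:7].CC(C)[CH2:2][NH2:6]`, how far does the barrier move between two kinds of calculation, and what do I allow for on a next step of this kind?

Tutor: C2-H1 and N6-H7 have to be made, and C1-H1 and C7-H7 have to be broken. The steps classed with this one are steps that start from two molecules, taken from a public data set and computed anew; they share one pattern of bonds with it: a carbon-hydrogen bond forms, a hydrogen-nitrogen bond forms, two carbon-hydrogen bonds break, a carbon-carbon single bond becomes a double bond and a carbon-nitrogen double bond becomes a single bond. In the steps of one class the same bonds change and the same ones share an atom; the members have at most 9 non-hydrogen atoms. One molecule is ethanimine, `[H]/N=[CH:1]\[CH3:7]`: C1 bears the imine nitrogen through a double bond, the hydrogen H1 and the methyl carbon C7, and H7 is one of the three hydrogens on C7. The other molecule, `[H]/[N:6]=[CH:2]/C(C)C`, is an imine as well: C2 is double-bonded to N6 and bears one hydrogen and an isopropyl group, and N6 bears one hydrogen. At the saddle point the reacting atoms C1, H1, C2, N6, H7 and C7 form a ring of six atoms. C7-C1 rises to a double bond, and C2-N6 drops to a single bond. The products are ketenimine, `N=[C:1]=[CH2:7]`, where C1 has a double bond to C7 and another to its nitrogen, and isobutylamine, `CC(C)[CH2:2][NH2:6]`, where C2 now bears the former H1 and N6 now bears the former H7.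

Electronic energies in the gas phase, barriers from the separated molecules; both levels on geometries from B3LYP-D3(BJ)/def2-SVP. This step's barrier reads 57.6 kcal/mol at M06-2X/def2-TZVP and 59.1 kcal/mol at ωB97M-V/def2-TZVP, a move by +1.5 kcal/mol. That move has a median of +1.1 kcal/mol in its class (54 steps computed alike) and runs from +0.3 kcal/mol to +1.8 kcal/mol in eight of ten: this step lies inside that span. Take the barrier at M06-2X/def2-TZVP of a next step computed alike and add the median of its class; the barrier at ωB97M-V/def2-TZVP should lie within 0.8 kcal/mol of that: the sum lay that near in eight of ten or more of the steps counted. This step's own barriers, 57.6 kcal/mol at M06-2X/def2-TZVP and 59.1 kcal/mol at ωB97M-V/def2-TZVP, differ by 1.5 kcal/mol; with the median added the sum reads 58.7 kcal/mol and misses by 0.4 kcal/mol: within the allowance. The 54 steps counted include this step.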